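Start with what sits where in the drawing: `C[Si](C)(C)[C:7](C(=[OH+])[CH:6]=[CH2:5])=[CH2:1]>>C[Si](C)(C)[C:7]1=C(O)[CH+:6][CH2:5][CH2:1]1`. The step drawn here, read from left to right, is a Nazarov cyclisation.

The reactant `[CH2:5]=[CH:6]C(=[OH+])[C:7](=[CH2:1])[Si](C)(C)C` is a cation built on a five-carbon chain: C1, C7, an unlabelled carbon, C6, C5. The unlabelled carbon is the carbonyl carbon, and its oxygen bears one hydrogen and the formal positive charge. That carbon joins two alkene arms. On one side stands C7, which carries a trimethylsilyl group and is double-bonded to C1, a methylene end with two hydrogens. On the other side stands C6, which bears one hydrogen and is double-bonded to C5, also a methylene end. The silicon of the trimethylsilyl group is bonded directly to C7, and C7 is bonded directly to the carbonyl carbon. The arm with C6 and C5 carries hydrogens alone. C1 and C5 are the two ends of the chain, and no bond joins them in the reactant.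

C5-C1 forms, a new carbon-carbon single bond between the two chain ends. C5-C6 drops to a single bond, and C7-C1 drops to a single bond. The product `C[Si](C)(C)[C:7]1=C(O)[CH+:6][CH2:5][CH2:1]1` is a five-membered carbon ring in which C1 and C5 are neighbouring methylene members. The carbon bearing oxygen now has a hydroxyl group and a double bond to C7, which keeps its trimethylsilyl group, and C6 bears one hydrogen and the formal positive charge.

B3LYP-D3(BJ)/def2-SVP, gas phase, for energies, geometries and harmonic frequencies alike; in this class one molecule passes through the saddle point, and both barriers count from the reactant at its lowest located minimum. The energy that vibrations keep at absolute zero, the zero-point energy, differs between starting point and saddle point: that difference is added. The barrier goes from 14.6 kcal/mol in electronic energy to 13.9 kcal/mol with zero-point energy: by -0.7 kcal/mol. In the 133 reactions counted for this class the median correction is -0.8 kcal/mol, four in five from -1.0 kcal/mol to -0.5 kcal/mol. What to try on a further reaction of the class: take off 0.8 kcal/mol, allow a margin of 0.3 kcal/mol; at least four cases in five stayed inside that. Here: 14.6 kcal/mol less 0.8 kcal/mol leaves 13.8 kcal/mol, against 13.9 kcal/mol computed: 0.1 kcal/mol apart, inside the margin.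

How often such an estimate holds was counted on some computed cases of the class; for further cases it may hold less often.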